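`C[C:1]1=[CH:4][S:5][C@@H:3]1Br`

In the reactant a bromine atom and a hydrogen sit on C3, next to the ring sulfur S5, and a methyl group sits on C1, the other ring neighbour of C3: `C[C:1]1=[CH:4][S:5][C@@H:3]1Br>>C/[C:1]([CH:4]=[S:5])=[CH:3]\Br`. The step drawn here, read from left to right, is a four-electron ring opening of a 2H-thiete. The reactant has a four-membered ring of C1, C4, S5 and C3, with a double bond between C1 and C4, and C3 is a stereocentre. The product `C/[C:1]([CH:4]=[S:5])=[CH:3]\Br` is an open chain: a thioaldehyde group, made of C4 with its hydrogen and S5, hangs on C1, which also carries the methyl group. S5-C3 breaks, and no bond forms between a new pair of atoms. C1-C3 rises to a double bond, S5-C4 rises to a double bond, and C4-C1 drops to a single bond. As drawn, the bromine on C3 stands on the same side of C1-C3 as the methyl group. Each reaction energy is taken between the reactant and the product, each at its lowest located minimum; the two levels differ in how the energy is computed, not in the structures: the geometries are those of B3LYP-D3(BJ)/def2-SVP; electronic energies in the gas phase are used throughout. The reaction energy of this step is -5.4 kcal/mol at M06-2X/def2-TZVP, -3.6 kcal/mol at ωB97M-V/def2-TZVP: a shift of +1.8 kcal/mol. Over 106 counted steps of this class, the shift has its median at +1.4 kcal/mol; +0.6 kcal/mol to +2.1 kcal/mol holds eight of ten; this step, one of those counted, lies inside that span. Given a further step of the class, add 1.4 kcal/mol to its reaction energy at M06-2X/def2-TZVP to estimate the one at ωB97M-V/def2-TZVP, usually to within 0.8 kcal/mol, as far as that span reaches from the median; such a margin covers the move from one level to the other and says nothing of the error left at the second; a margin of more than half the median (0.8 kcal/mol on 1.4 kcal/mol) leaves the sign of the shift settled in eight cases of ten and its size open between +0.6 kcal/mol and +2.1 kcal/mol: what carries over is which way, not how far. This step by the rule: -5.4 kcal/mol plus 1.4 kcal/mol comes to -4.0 kcal/mol; at ωB97M-V/def2-TZVP the calculation gives -3.6 kcal/mol; the two values lie 0.4 kcal/mol apart, inside the margin; if the 1.4 kcal/mol is left out, the gap comes to 1.8 kcal/mol.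

How often such an estimate holds was counted on some computed cases of the class; for further cases it may hold less often.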